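The bonds that change can be read straight off the drawing: `N[C:1](=[O:2])[C@@H:4]1[NH:8][CH2:7]1>>[H]/[N:8]=[CH:4]/[CH2:7][O+:2]=[C-:1]N`. The starting material is a three-membered nitrogen ring carrying a primary amide group on one ring carbon. The product is an open chain, with an imine at one end and the former amide oxygen in the middle. O2-C7 forms, while C1-C4 and C7-N8 break.

Reactant end of the path, transition state, product end: in that order, the Wiberg orders (IAO basis, at B3LYP-D3(BJ)/def2-SVP) of the bonds that change: O2-C7 0.02, 0.56, 0.93; C1-C4 0.95, 0.83, 0.01; C7-N8 0.99, 0.29, 0.03; C1-O2 1.70, 1.43, 1.21; C4-N8 0.97, 1.23, 1.99.

C7-N8 is the ring bond between the methylene carbon and the ring nitrogen, and C1-C4 ties the amide carbon to the ring. For these bonds the calculation finds that among the bonds that form or break the one furthest along at the transition state is C7-N8, which breaks, at 73% of its change in bond order; the one least far along is C1-C4, which breaks, at 12%.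

Again reactant end, transition state, product end of the path: the labelled atoms' IAO charges, at B3LYP-D3(BJ)/def2-SVP, in e: C1 0.43, 0.39, -0.05; C4 -0.08, -0.01, 0.05; N8 -0.42, -0.72, -0.41; C7 -0.16, -0.07, -0.05; O2 -0.49, -0.37, -0.31.

N8 is the ring nitrogen, which still carries its hydrogen in the imine of the product and sits next to C4 throughout. In the computed charges, at the transition state N8 is more negative than at the reactant end of the path, by 0.30 e, and than at the product end, by 0.31 e.

O2 is the amide oxygen, drawn with a double bond to C1 at the start and joined to the methylene carbon C7 in the product. On the same path, among the labelled atoms O2 has become more positive by 0.12 e on the way to the transition state, more than any other.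

Reactant end of the path, transition state, product end: in that order, the sum of the Wiberg orders of the changing bonds that end at one atom: N8 (C7-N8 and C4-N8): 1.96, 1.52, 2.02, the transition state's the lowest of the three; O2 (O2-C7 and C1-O2): 1.72, 1.99, 2.14, the transition state's neither the lowest nor the highest of the three by as much as 0.10.

Where a labelled atom with two or more changing bonds is more negative at the transition state than at either end of the path, the sum of these bonds' orders is lowest at the transition state, by 0.10 or more against both ends, in 95 of every 100 such atoms in the steps computed for this set as this one was, neither lowest nor highest by that much in 5, and highest in 0; N8 belongs to the 95 with the lowest sum at the transition state.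

For the opening of the three-membered ring with the oxygen arriving at its methylene carbon, through a ring of five reacting atoms at the transition state, the price is a barrier in electronic energy above the minimum at the reactant end of the path at ωB97M-V/def2-TZVP//B3LYP-D3(BJ)/def2-SVP in the gas phase that comes to 80.3 kcal/mol.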